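Bonds to account for in `COC/[C:8](C)=[S+:4]/[O-:6].C[C:5]#[C:2]Br>>COC[C@:8]1(C)[S:4][O:6][C:2](Br)=[C:5]1C`: C8-C5 and O6-C2 are the two new bonds, C8-S4 drops to a single bond, and C5-C2 goes from the triple bond of the alkyne to a double bond.

As drawn, from left to right, this step is a 1,3-dipolar cycloaddition of a sulfine (a thiocarbonyl oxide) to an alkyne.

Take the sulfine, `COC/[C:8](C)=[S+:4]/[O-:6]`. C8 carries a methyl group and a methoxymethyl group and is double-bonded to S4, and S4 carries O6. As drawn, S4 holds the formal plus charge and O6 the formal minus charge. So sulfur stands in the middle of the three-atom unit C8, S4, O6, and the two ends of that unit, C8 and O6, are the atoms that take on new bonds. Note to self: the ether oxygen of the methoxymethyl group stands one methylene away from C8, so it is close to a reacting carbon, but none of its own bonds change in this step.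

Now the alkyne, `C[C:5]#[C:2]Br`. There is no hydrogen on the triple bond: C5 carries a methyl group and C2 carries bromine. The pairing as drawn is specific, so keep it straight: C8 meets C5, the methyl-bearing alkyne carbon, and O6 meets C2, the bromine-bearing one. The opposite pairing, C8 with C2 and O6 with C5, belongs to a different product and is outside this step.

Then the product, `COC[C@:8]1(C)[S:4][O:6][C:2](Br)=[C:5]1C`. Its ring as drawn has five members, in the order C8, S4, O6, C2, C5, with sulfur and oxygen adjacent. S4 and O6 are bonded to each other on both sides of the arrow, and the formal charges are gone from the drawing. C8 is a stereocentre as drawn, with four different neighbours: the methyl group, the methoxymethyl group, S4 and C5. C2 and C5 make up the double bond of the ring. C2 bears bromine and O6, and C5 bears its methyl group and C8, which puts the two methyl groups on adjacent ring atoms.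

At the saddle point, the reacting atoms form a ring of five atoms.

At B3LYP-D3(BJ)/def2-SVP in the gas phase: electronic energies, counted from the complex of the two partners; a bond's progress is the share made of its change in Wiberg bond order between the path's two ends.

The barrier comes to 22.1 kcal/mol, the reaction energy to -55.4 kcal/mol.

The saddle point in numbers: C8-C5 2.33 Å (bond order 0.30) and O6-C2 2.11 Å (bond order 0.30).

The 405 steps of its class, computed alike, have a median of 30% for how far the two forming bonds have come at the saddle point, and eight of ten lie between 28% and 31%; here it is 29% on the mean: this step lies at the lower edge of that span, within a point of its end.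

Up to a reaction energy of -57.5 kcal/mol, their median, these steps make up the more downhill half, with saddle points at a median of 29%; the other half at 30%: within a point of each other: in this class the two halves do not part; this step is of the less downhill half.

Beside two other classes computed alike, from the most downhill on, each with its median reaction energy and the median of how far the bonds have come at its saddle points: this step's own class, 405 steps: -57.5 kcal/mol, 30%; 342 steps of the kind a [2+2] cycloaddition of a ketene with a carbonyl compound to a beta-lactone: -30.7 kcal/mol, 34%; 408 steps of the kind a cheletropic loss of sulfur dioxide from a 3-sulfolene to a diene: +1.1 kcal/mol, 54%.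

Eight of ten or more of the steps of this step's class keep within 2 points of its median; allow for as much on a next step of the class. A basis as small as def2-SVP describes oxidised sulfur poorly. On the same geometries the more reliable ωB97M-V/def2-TZVP gives this step a barrier of 30.1 kcal/mol and a reaction energy of -46.8 kcal/mol. At ωB97M-V/def2-TZVP the median reaction energy for this step's class would be about -50 kcal/mol in place of -57.5 kcal/mol. At ωB97M-V/def2-TZVP the median reaction energy for the cheletropic loss of sulfur dioxide from a 3-sulfolene to a diene would be about +14 kcal/mol in place of +1.1 kcal/mol.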